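Start with the drawing and ask what sits on the reacting atoms: `C/[CH:4]=[S+:5]/[O-:3].CC(C)(C)C(=O)[CH:1]=[CH2:7]>>CC(C)(C)C(=O)[C@H:1]1[C@@H:4](C)[S:5][O:3][CH2:7]1`. In the first partner, C4 carries a methyl group and a hydrogen, and it is double-bonded to S5. S5 carries O3, and the two hold the positive and the negative formal charge. In the second partner, C1 carries the tert-butyl ketone group, so a carbonyl carbon stands right beside a reacting atom. C7, the double-bond neighbour of C1, is a plain methylene end. Which bonds must change? Two bonds form, C4-C1 and O3-C7. C4-S5 drops to a single bond, and C1-C7 drops to a single bond too. The product is a ring of five atoms: C1, C4, S5, O3 and C7. The saddle point on the way there is endo, with the ketone carbonyl group s-cis to the reacting C1-C7 double bond.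

The step drawn here, read from left to right, is a 1,3-dipolar cycloaddition of a sulfine (a thiocarbonyl oxide) to an alkene.

What would you expect from these structures alone? The forecaster reasoned that the ketone group would pull down the alkene frontier orbital and speed the step. The forecaster judged that the step would be an activated one with a barrier to match. And the overall energy? Trading two pi bonds for two new single bonds should be strongly exothermic. The forecaster thought that the weak sulfur-oxygen single bond of the product should give some of that back. The forecaster assumed that the sulfine would give up its own stabilisation and that the new ring would cost something. Even so, the net change should be clearly downhill.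

How high is the climb, then? For everything that comes, barriers are counted from the separated molecules; unless something else is named they are given in electronic energy, in the gas phase, at ωB97M-V/def2-TZVP//B3LYP-D3(BJ)/def2-SVP. The saddle point has a barrier in electronic energy above the separated molecules at ωB97M-V/def2-TZVP//B3LYP-D3(BJ)/def2-SVP in the gas phase that comes to 15.1 kcal/mol. On the height of that climb, the blind forecast of 12.0 kcal/mol for the barrier in electronic energy above the separated molecules at ωB97M-V/def2-TZVP//B3LYP-D3(BJ)/def2-SVP in the gas phase came out 3.1 kcal/mol too low.

Where else can you start the count? The calculation also finds a barrier in electronic energy above the complex of the two partners at ωB97M-V/def2-TZVP//B3LYP-D3(BJ)/def2-SVP in the gas phase that comes to 19.6 kcal/mol. How far apart do the two zeros lie? Counted from the complex of the two partners the barrier in electronic energy at B3LYP-D3(BJ)/def2-SVP in the gas phase is 7.6 kcal/mol higher than counted from the separated molecules. Keep basis-set superposition in mind: with a double-zeta basis, partners that sit close use each other's basis functions, so the complex and the saddle point both come out a few kcal/mol too low relative to the separated molecules.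

What happens when you change the level of theory? Keeping the structures of the saddle point and of the minima on both sides as B3LYP-D3(BJ)/def2-SVP gave them, the barrier in electronic energy above the separated molecules in the gas phase is 3.7 kcal/mol at B3LYP-D3(BJ)/def2-SVP, 8.6 kcal/mol at M06-2X/6-311+G(d,p), 6.8 kcal/mol at M06-2X/6-31G(d), 11.5 kcal/mol at PBE0-D3(BJ)/def2-TZVP and 15.1 kcal/mol at ωB97M-V/def2-TZVP. Read as shifts, going from B3LYP-D3(BJ)/def2-SVP to M06-2X/6-31G(d)//B3LYP-D3(BJ)/def2-SVP, in electronic energy in the gas phase, raises the barrier, counted from the separated molecules, by 3.1 kcal/mol, and going from B3LYP-D3(BJ)/def2-SVP to M06-2X/6-311+G(d,p)//B3LYP-D3(BJ)/def2-SVP, in electronic energy in the gas phase, raises the barrier, counted from the separated molecules, by 4.9 kcal/mol. The third comparison is this: going from B3LYP-D3(BJ)/def2-SVP to PBE0-D3(BJ)/def2-TZVP//B3LYP-D3(BJ)/def2-SVP, in electronic energy in the gas phase, raises the barrier, counted from the separated molecules, by 7.8 kcal/mol.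

What does a continuum around the molecules do to the barrier? Going from the gas phase to a conductor-like polarizable continuum model of acetonitrile at B3LYP-D3(BJ)/def2-SVP, in electronic energy, raises the barrier, counted from the separated molecules, by 2.5 kcal/mol, and going from the gas phase to the SMD (solvation model based on density) continuum model of acetonitrile at B3LYP-D3(BJ)/def2-SVP, in electronic energy, raises the barrier, counted from the separated molecules, by 2.0 kcal/mol. With the second solvent, going from the gas phase to a conductor-like polarizable continuum model of toluene at B3LYP-D3(BJ)/def2-SVP, in electronic energy, raises the barrier, counted from the separated molecules, by 1.4 kcal/mol, and going from the gas phase to the SMD (solvation model based on density) continuum model of toluene at B3LYP-D3(BJ)/def2-SVP, in electronic energy, raises the barrier, counted from the separated molecules, by 1.7 kcal/mol.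

Where does the step lead? The step ends with a reaction energy of -33.6 kcal/mol in electronic energy between the separate, relaxed molecules of the two sides at ωB97M-V/def2-TZVP//B3LYP-D3(BJ)/def2-SVP in the gas phase. The blind forecast of -31.0 kcal/mol for the reaction energy in electronic energy between the separate, relaxed molecules of the two sides at ωB97M-V/def2-TZVP//B3LYP-D3(BJ)/def2-SVP in the gas phase came out 2.6 kcal/mol too high. The path shows a reaction energy of -29.2 kcal/mol in electronic energy between the minima at the two ends of the path at ωB97M-V/def2-TZVP//B3LYP-D3(BJ)/def2-SVP in the gas phase. It also shows a reaction energy of -34.4 kcal/mol in electronic energy between the minima at the two ends of the path at B3LYP-D3(BJ)/def2-SVP in the gas phase.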